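Groups as drawn, for my own later use. `FC(F)(F)[C:8]([CH:5]=[CH2:1])=[O:3]` is an open-chain ketone: the carbonyl carbon C8 carries the trifluoromethyl group, is double-bonded to O3, and is joined to C5. C5 carries one hydrogen and is double-bonded to C1, a methylene end. `C1CO[CH:7]=[CH:9]C1` is a six-membered ring with one oxygen in it and one carbon-carbon double bond, between C7 and C9. C7 carries one hydrogen and the ring oxygen; C9 carries one hydrogen and a ring methylene. Three methylene groups in a row link C9 back to the ring oxygen. The product as drawn is `FC(F)(F)[C:8]1=[CH:5][CH2:1][C@H:7]2OCCC[C@H:9]2[O:3]1`.

The step drawn here, read from left to right, is a hetero-Diels-Alder reaction of a heterodiene with an alkene.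

The chain that reacts in the ketone is C1, C5, C8, O3, and its two ends take on new partners. C1-C7 forms. O3-C9 forms. So the carbon bearing the ring oxygen takes C1, and the carbon bearing the ring methylene takes O3. Two bonds form, no bond breaks, and the other four changes are changes of order. C5-C8 rises to a double bond. C1-C5 drops to a single bond, C8-O3 drops to a single bond, and C7-C9 drops to a single bond. At the saddle point the reacting atoms form a ring of six atoms, and the shape is exo.

New in the product is a second six-membered ring, fused to the old one along C7-C9 and carrying the trifluoromethyl group on its double bond at C8. C7 now bears C1 beside the ring oxygen, C9 bears O3 beside the ring methylene, and both are drawn as stereocentres.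

Electronic energies in the gas phase, barriers from the separated molecules; both levels on geometries from B3LYP-D3(BJ)/def2-SVP. 23.2 kcal/mol at M06-2X/def2-TZVP, 23.6 kcal/mol at ωB97M-V/def2-TZVP: this step's barrier moves by +0.4 kcal/mol between the two. Over 153 steps of the class, computed alike, that change has a median of +0.4 kcal/mol; its middle eight tenths run from 0.0 kcal/mol to +0.8 kcal/mol: this step lies inside that span. The class's median move, +0.4 kcal/mol, is small: what counts on a next step of this class computed alike is the allowance: the barrier at M06-2X/def2-TZVP with the median added came within 0.4 kcal/mol of the barrier at ωB97M-V/def2-TZVP in eight of ten or more of these steps. Tried on this step: 23.6 kcal/mol expected, 23.6 kcal/mol found at ωB97M-V/def2-TZVP: off by 0.0 kcal/mol, inside the allowance.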